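In `C[N-:6][N+:7]#[C:9]C(F)(F)F.COB(OC)[C:8]#[CH:3]>>COB(OC)[c:8]1[c:9](C(F)(F)F)[n:7][n:6](C)[cH:3]1` two new bonds have to be made, C9-C8 and N6-C3, and none has to break outright. What are you looking at on the left? One reactant is a nitrile imine: a methyl group on N6, which bears the formal minus charge, then N7 with the formal plus charge, then a triple bond from N7 to C9, and the trifluoromethyl group on C9. The other reactant has a triple bond between C8 and C3: C8 carries the boron with its two methoxy groups, and C3 carries a hydrogen. Now count the ends. N6 and C9 are the two ends of the three-atom chain N6, N7, C9, and C8 and C3 are the two ends of the triple bond, so each end of the chain meets one carbon of the triple bond.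

Which end meets which? Read the product outward from the boron: C8 is bonded to C9, the carbon with the trifluoromethyl group, and C3 is bonded to N6, the nitrogen with the methyl group. That closes a ring of five atoms as drawn, C8, C9, N7, N6 and C3, a pyrazole with the boron on C8. N7 takes no new bond: it stands between N6 and C9 on both sides of the arrow. What becomes of the bonds already there? C9-N7 and C8-C3 are triple bonds on the left and ring bonds on the right, and N7-N6 is a ring bond on the right as well. The product as drawn carries no formal charges. And at the transition state? The reacting atoms there form a ring of five atoms.

Each number in a solvent rests on single points at the gas-phase geometries, in electronic energy at B3LYP-D3(BJ)/def2-SVP, and is set against the gas phase; the barrier is counted from the complex of the two partners; up to 0.5 kcal/mol counts as about the same. The calculation gives this step a barrier of 9.7 kcal/mol in the gas phase. C8 keeps its boron with both methoxy groups in the product. The conductor-like model lowers the barrier by 0.8 kcal/mol in acetonitrile and lowers it by 0.4 kcal/mol in toluene: the second counts as about the same as in the gas phase. SMD lowers the barrier by 1.4 kcal/mol in acetonitrile and lowers it by 1.2 kcal/mol in toluene. C3 keeps its hydrogen and N6 its methyl group in the product. The two continuum models part most for toluene: SMD gives a barrier 0.8 kcal/mol lower than the conductor-like model. By charge is meant the IAO charge. The labelled atoms are the five that make up the ring as drawn in the product, N6, N7, C9, C8 and C3; at them C9-C8 and N6-C3 form, and N7-N6, C9-N7 and C8-C3 drop in bond order. Signs aside, the labelled atoms bear 0.22 e less charge at the transition state than at the reactant end of the path. Take 100 steps computed alike whose labelled atoms bear over 0.10 e less charge, signs aside, at the transition state: acetonitrile in the conductor-like model lowers the barrier in 31 of them, leaves it about the same in 36 and raises it in 33; this step is among the 31 with the lower barrier; in SMD acetonitrile lowers this step's barrier.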